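On seeing `c1ccc([N+:3](=[CH2:1])[O-:2])cc1.C/[CH:6]=[CH:5]/C>>C[C@H:6]1[CH2:1][N:3](c2ccccc2)[O:2][C@@H:5]1C`, the forecaster reasoned that neither molecule carried a strong electron-withdrawing group. The step drawn here, read from left to right, is a 1,3-dipolar cycloaddition of a nitrone to an alkene. Partner A is `[CH2:1]=[N+:3]([O-:2])c1ccccc1`, which bears C1, O2 and N3, and partner B is `C/[CH:6]=[CH:5]/C`, which bears C5 and C6. Each of C5 and C6 carries a methyl group, and N3 carries the phenyl ring. Two bonds must form, C1-C6 and O2-C5. C1-N3 drops to a single bond, and so does C6-C5. The drawn product is a five-membered ring holding one nitrogen and one oxygen.

What can be said from these drawings alone, with no energy in hand? The forecaster inferred a large frontier orbital gap in both directions. The forecaster reasoned that such a gap should give a moderate barrier. The forecaster argued that the methyl groups on C5 and C6 should keep both forming bonds long at the transition state. It expected C1-C6 to be the shorter of the two, because it judged C1 the softer and more polarizable end. The forecaster concluded that a moderate barrier should give a central transition state.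

Each of those claims needs a number before anyone can weigh it, and the orbitals are the place to begin. Which pairs of frontier orbitals have to be looked at? Partner B brings the HOMO of partner B at -6.6 eV at B3LYP-D3(BJ)/def2-SVP, and partner A brings the LUMO of partner A at -1.6 eV at B3LYP-D3(BJ)/def2-SVP. The reverse pairing runs from the HOMO of partner A at -6.2 eV at B3LYP-D3(BJ)/def2-SVP to the LUMO of partner B at 0.7 eV at B3LYP-D3(BJ)/def2-SVP. The gap from the HOMO of partner B to the LUMO of partner A at B3LYP-D3(BJ)/def2-SVP, 5.0 eV, is smaller than the gap from the HOMO of partner A to the LUMO of partner B at B3LYP-D3(BJ)/def2-SVP, 6.8 eV.

A gap is still a different thing from a barrier. How high is the climb itself, and on what scale? What follows is electronic energy at ωB97M-V/def2-TZVP on geometries from B3LYP-D3(BJ)/def2-SVP in the gas phase, with each barrier counted from the separated molecules, wherever nothing else is named. The step faces a barrier of 12.3 kcal/mol in electronic energy above the separated molecules at ωB97M-V/def2-TZVP//B3LYP-D3(BJ)/def2-SVP in the gas phase. The blind forecast of 17.0 kcal/mol for the barrier in electronic energy above the separated molecules at ωB97M-V/def2-TZVP//B3LYP-D3(BJ)/def2-SVP in the gas phase lies 4.7 kcal/mol over the calculated value. What lies at the far end of the step? The ring comes with a -40.0 kcal/mol reaction energy in electronic energy between the separate, relaxed molecules of the two sides at ωB97M-V/def2-TZVP//B3LYP-D3(BJ)/def2-SVP in the gas phase.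

Does anything hide between those two ends, such as a resting point? Along the path the bonds change in one stage. The geometry at the saddle point can then be questioned directly. How long are the two contacts there? The optimised structure has a C1-C6 distance of 2.18 Å at the transition state. The forecast of 2.20 Å for C1-C6 is 0.02 Å longer than the calculated value and counts as a hit. The oxygen side shows an O2-C5 distance of 2.24 Å. The forecast of 2.35 Å for O2-C5 is 0.11 Å longer than the calculated value and counts as a hit. What distances do these contacts have to reach in the end? The ring has a C1-C6 distance of 1.54 Å at the product end of the path and an O2-C5 distance of 1.45 Å.

Distances alone leave the amount of bonding open, and a second measure has to be brought in. By bond order is meant the Wiberg bond order in the IAO basis, by charge the IAO charge, at B3LYP-D3(BJ)/def2-SVP. The two new bonds stand at C1-C6 with a bond order of 0.37 at the transition state and O2-C5 with a bond order of 0.28. The bonds inherited from the reactants show C1-N3 with a bond order of 1.35, C6-C5 with a bond order of 1.52 and N3-O2 with a bond order of 1.21. How much charge has passed between the molecules by then? Partner B has given up 0.06 e of charge at the transition state, and partner A has taken up 0.06 e of charge at the transition state.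

The last question is position along the path: how much of the change in bonding is done at the saddle point? C1-C6 has covered 38% of the way to its product bond order at the transition state, and O2-C5 has covered 30% of the way to its product bond order. The two forming bonds have made 34% of their change in bond order on average. The blind forecast that the transition state would be central does not hold: this is an early transition state.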